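The forecaster could see the structures, the bonds that change and the level of the calculation. It could see no number. I look at the same drawing: `C[Si](C)(C)/[C:1](=[CH:7]/[CH:9]=[N:8]/C)[CH3:6]>>C[Si](C)(C)[C:1](/[CH:7]=[CH:9]\[NH:8]C)=[CH2:6]`.

As drawn, from left to right, this step is a [1,5] sigmatropic shift of hydrogen from a methyl group, cis to the imine carbon and facing the lone pair of nitrogen, to the nitrogen of a 1-azadiene, giving a dienamine.

I read it atom by atom. C1 carries the trimethylsilyl group and the methyl carbon C6. C1 is double-bonded to C7, C7 is single-bonded to C9, and C9 is double-bonded to N8. N8 carries a methyl group of its own. H6 is one of the three hydrogens on C6. On the right of the arrow, the former H6 is bonded to N8. So H6-C6 breaks and H6-N8 forms. C6-C1 rises to a double bond and C1-C7 drops to a single bond. C7-C9 rises to a double bond and C9-N8 drops to a single bond. C6 ends as a methylene end.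

What would someone with only this drawing say? The forecaster reasoned that H6-C6 would have to stretch while H6-N8 would be only partly built. It expected nitrogen to help, since nitrogen should take a hydrogen more willingly than carbon. The forecaster thought the methyl carbon would work against that help. It guessed a value for the barrier from these two pulls. The forecaster reasoned that the imine side should lie lower than the dienamine side. It expected the terminal alkene of the product to cost energy as well. The forecaster concluded that the step should cost energy and that the transition state should be late. It pictured H6-N8 as advanced and H6-C6 as stretched at that point. It guessed one length for each of these two bonds.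

Now I leave the forecast and take the calculation. Before any energy I fix the ground: the setting, unless another is named: electronic energy, ωB97X-D/def2-TZVP//B3LYP-D3(BJ)/def2-SVP, the gas phase, with a barrier measured from the minimum at the reactant end of the path.

How far does the medium move the climb? The barrier, counted from the reactant at its lowest located minimum, moves by 0.0 kcal/mol on the way from the gas phase into the SMD (solvation model based on density) continuum model of acetonitrile, at B3LYP-D3(BJ)/def2-SVP, in electronic energy: the two values count as about the same. I try one more medium. The barrier, counted from the reactant at its lowest located minimum, moves by 0.0 kcal/mol on the way from the gas phase into the SMD (solvation model based on density) continuum model of toluene, at B3LYP-D3(BJ)/def2-SVP, in electronic energy: the two values count as about the same.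

Now the height itself, level by level. Keeping the structures of the saddle point and of the minima on both sides as B3LYP-D3(BJ)/def2-SVP gave them, the barrier in electronic energy above the minimum at the reactant end of the path in the gas phase is 25.7 kcal/mol at B3LYP-D3(BJ)/def2-SVP, 29.4 kcal/mol at B3LYP-D3(BJ)/6-31G(d), 29.1 kcal/mol at M06-2X/def2-TZVP, 29.7 kcal/mol at ωB97M-V/def2-TZVP and 29.0 kcal/mol at ωB97X-D/def2-TZVP. The blind forecast of 36.0 kcal/mol for the barrier in electronic energy above the minimum at the reactant end of the path at ωB97X-D/def2-TZVP//B3LYP-D3(BJ)/def2-SVP in the gas phase lies 7.0 kcal/mol over the calculated value.

The two ends of the path come next. The calculation has a reaction energy of 2.7 kcal/mol at ωB97X-D/def2-TZVP//B3LYP-D3(BJ)/def2-SVP in the gas phase, in electronic energy, between the minima at the two ends of the path. I note that number and turn to the moving hydrogen.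

I take the breaking bond. The computed minimum has H6-C6 at 1.10 Å at the reactant end of the path. The optimised structure then has H6-C6 at 1.41 Å at the transition state. The forecast of 1.42 Å for H6-C6 is 0.01 Å longer than the calculated value and counts as a hit.

Now the bond to nitrogen. The computed geometry gives H6-N8 at 1.31 Å. The forecast of 1.30 Å for H6-N8 is 0.01 Å shorter than the calculated value and counts as a hit. The finished bond comes out with H6-N8 at 1.02 Å at the product end of the path.

Distances are one view. I want a second: by bond order is meant the Wiberg bond order in the IAO basis, by charge the IAO charge, at B3LYP-D3(BJ)/def2-SVP. The two bonds to the moving hydrogen show a bond order of 0.44 for H6-C6 at the transition state and a bond order of 0.45 for H6-N8. On the chain I read a bond order of 1.33 for C6-C1 and a bond order of 1.33 for C7-C9. Beside them stand a bond order of 1.47 for C1-C7 and a bond order of 1.53 for C9-N8.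

Now the charges, each beside its starting value. I note H6 with a charge of 0.15 e at the reactant end of the path, then H6 with a charge of 0.21 e at the transition state. At the carbon end I note C6 with a charge of -0.38 e at the reactant end of the path, then C6 with a charge of -0.45 e at the transition state. At the nitrogen end I have N8 with a charge of -0.27 e at the reactant end of the path, then N8 with a charge of -0.26 e at the transition state.

How far has each bond come? H6-C6 stands at 54% of its change in bond order, and H6-N8 stands at 51% of its change in bond order. H6-C6 and H6-N8 are about equally far along at the transition state, with a synchronicity of 0.97 at the transition state. The two forming and breaking bonds have made 52% of their change in bond order on average at the transition state. Along the path the bonds change in one stage. The blind forecast that the transition state would be late does not hold: the transition state is central.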